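How high is the barrier of this step, when one saddle point seems to carry several different numbers?

Start with the two molecules as drawn: `C[C:7]#[N+:6][CH2-:9].C/[CH:4]=[N:1]/c1ccc(Cl)cc1>>C[C:7]1=[N:6][CH2:9][N:1](c2ccc(Cl)cc2)[C@H:4]1C`. In the first partner, C7 carries a methyl group and is triply bonded to N6. N6 bears the formal positive charge, and its neighbour C9 is a methylene end with the formal negative charge. In the second partner, C4 carries a methyl group and a hydrogen and is double-bonded to N1, and N1 carries the chlorophenyl group. Two bonds form: C7-C4 forms, and C9-N1 forms. C4-N1 drops to a single bond, and N6-C7 drops to a double bond. The product as drawn holds a five-membered ring.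

As drawn, from left to right, this step is a 1,3-dipolar cycloaddition of a nitrile ylide to an imine.

So the questions are these. How high is the saddle point on the way to that ring? What happens to the number when the kind of energy changes? From which zero does the count start?

Before any number, we need a convention: unless the sentence names something else, read every energy as electronic energy at ωB97M-V/def2-TZVP on geometries from B3LYP-D3(BJ)/def2-SVP in the gas phase and every barrier as measured from the separated molecules. On that footing, the step has a barrier that comes to 2.4 kcal/mol in electronic energy above the separated molecules at ωB97M-V/def2-TZVP//B3LYP-D3(BJ)/def2-SVP in the gas phase.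

Now go through the kinds of energy one at a time. Zero-point energy is the vibrational energy that a molecule keeps even at absolute zero. With that term included, the step shows a barrier that comes to 3.8 kcal/mol in electronic energy with zero-point energy above the separated molecules at ωB97M-V/def2-TZVP//B3LYP-D3(BJ)/def2-SVP in the gas phase. Enthalpy comes next, with a barrier that comes to 3.2 kcal/mol in enthalpy above the separated molecules at ωB97M-V/def2-TZVP//B3LYP-D3(BJ)/def2-SVP in the gas phase. Free energy then brings a barrier that comes to 16.0 kcal/mol in free energy (harmonic, 1 atm) above the separated molecules at ωB97M-V/def2-TZVP//B3LYP-D3(BJ)/def2-SVP in the gas phase. A different treatment of the low modes brings a barrier that comes to 17.0 kcal/mol in free energy (low modes after Grimme, 1 atm) above the separated molecules at ωB97M-V/def2-TZVP//B3LYP-D3(BJ)/def2-SVP in the gas phase. A change of standard state is the last variation, and the harmonic treatment then shows a barrier that comes to 14.1 kcal/mol in free energy (harmonic, 1 M) above the separated molecules at ωB97M-V/def2-TZVP//B3LYP-D3(BJ)/def2-SVP in the gas phase. The low-mode treatment in that standard state shows a barrier that comes to 15.1 kcal/mol in free energy (low modes after Grimme, 1 M) above the separated molecules at ωB97M-V/def2-TZVP//B3LYP-D3(BJ)/def2-SVP in the gas phase.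

Where else can the count start? The two partners also form a complex, and that minimum at the reactant end of the path is a zero of its own. Counted from there, the step has a barrier that comes to 8.7 kcal/mol in electronic energy above the complex of the two partners at ωB97M-V/def2-TZVP//B3LYP-D3(BJ)/def2-SVP in the gas phase. The free-energy count from that complex gives a barrier that comes to 11.2 kcal/mol in free energy (harmonic, 1 atm) above the complex of the two partners at ωB97M-V/def2-TZVP//B3LYP-D3(BJ)/def2-SVP in the gas phase.

How far apart do the two zeros lie? Counted from the complex of the two partners the barrier in electronic energy at B3LYP-D3(BJ)/def2-SVP in the gas phase is 7.6 kcal/mol higher than counted from the separated molecules. Keep basis-set superposition in mind: with a double-zeta basis, partners that sit close use each other's basis functions, so the complex and the saddle point both come out a few kcal/mol too low relative to the separated molecules.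

Where does the step lead?

The path has a -58.4 kcal/mol reaction energy in electronic energy between the minima at the two ends of the path at B3LYP-D3(BJ)/def2-SVP in the gas phase.

The step shows a -64.1 kcal/mol reaction energy in electronic energy between the minima at the two ends of the path at ωB97M-V/def2-TZVP//B3LYP-D3(BJ)/def2-SVP in the gas phase.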